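`COC(=O)[C:8](C)=[N+:1]=[N-:2].COC(=O)CC[C:7]#[CH:6]`

Start with the drawn structures. The diazo compound `COC(=O)[C:8](C)=[N+:1]=[N-:2]` carries a methyl group and an ester group on C8, with N1 next to C8 and N2 at the end of the chain. It is the same molecule in both members. The alkyne has a hydrogen on C6 and its chain on C7.

Drawn in full for the (methoxycarbonyl)methyl member: `COC(=O)[C:8](C)=[N+:1]=[N-:2].COC(=O)CC[C:7]#[CH:6]>>COC(=O)CC[C:7]1=[CH:6][C@:8](C)(C(=O)OC)[N:1]=[N:2]1`. C8-C6 forms and N2-C7 forms, so a ring of five atoms closes. C8-N1 drops to a single bond, and C6-C7 drops from a triple to a double bond.

Now the one change. The (methoxycarbonyl)methyl member uses `[CH:6]#[C:7]CCC(=O)OC`, where the methylene on C7 leads to a second methylene and then the ester group. The methoxycarbonyloxy member uses `[CH:6]#[C:7]COC(=O)OC`, where the methylene on C7 leads straight to a carbonate oxygen. The methylene on C7 is common to both, and the difference lies in the group on that methylene, off the reacting atoms.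

The forecaster reasoned that the carbonate oxygen would withdraw density from the triple bond. It expected C6 to become more receptive to C8 as a result. The forecaster thought the ester of the other member would exert only a weak pull from its greater distance. The forecaster concluded that the two barriers would come out effectively the same with a small edge to the carbonate member.

Here the level is ωB97M-V/def2-TZVP//B3LYP-D3(BJ)/def2-SVP in the gas phase, energies are told in electronic energy and a barrier is measured from the separated molecules, save where something else is named. The blind forecast that the two barriers would come out about the same does not hold: the barrier in electronic energy above the separated molecules at ωB97M-V/def2-TZVP//B3LYP-D3(BJ)/def2-SVP in the gas phase for the (methoxycarbonyl)methyl member, 18.2 kcal/mol, is higher than that for the methoxycarbonyloxy member, 15.5 kcal/mol. On the size of the gap, the blind forecast of 0.7 kcal/mol for the gap between the two barriers in electronic energy above the separated molecules at ωB97M-V/def2-TZVP//B3LYP-D3(BJ)/def2-SVP in the gas phase came out 2.0 kcal/mol too small. In the calculation, the barrier in electronic energy above the separated molecules at ωB97M-V/def2-TZVP//B3LYP-D3(BJ)/def2-SVP in the gas phase of the methoxycarbonyloxy member lies 2.7 kcal/mol below that of the (methoxycarbonyl)methyl member.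

Next, the transition states. The (methoxycarbonyl)methyl member has a ring of five reacting atoms there and is s-trans at the carbonyl group on C8. The methoxycarbonyloxy member also has a ring of five reacting atoms and is s-trans at that group.

The bond to ask about is C8-C6, at the terminal carbon, and then N2-C7, at the carbon that holds the chain. Bond orders are Wiberg bond orders in the IAO basis, at B3LYP-D3(BJ)/def2-SVP. Taking these two bonds in turn, the two members are about the same in the mean share of their change in bond order that the two forming bonds have made, the share of its change in bond order that C8-C6 has made, the share of its change in bond order that N2-C7 has made and the synchronicity, all at the transition state. Along the path, the transition state is early in both members.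

At the product end of the step, the reaction energy in electronic energy between the separate, relaxed molecules of the two sides at ωB97M-V/def2-TZVP//B3LYP-D3(BJ)/def2-SVP in the gas phase for the methoxycarbonyloxy member, -51.7 kcal/mol, is lower than that for the (methoxycarbonyl)methyl member, -49.4 kcal/mol. Finally, back to the two barriers, the barrier in electronic energy above the separated molecules at B3LYP-D3(BJ)/def2-SVP in the gas phase for the (methoxycarbonyl)methyl member, 12.9 kcal/mol, is higher than that for the methoxycarbonyloxy member, 11.1 kcal/mol.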